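Which bonds change in the step below, how large is its barrier, and what margin goes with a further step of its class?

As drawn, `CC(C)(C)[S@:7]([S:2][CH3:8])=[O:9]>>[CH2:8]=[S:2].CC(C)(C)[S:7][OH:9]` has a tert-butyl group on S7 and a methyl group, C8, on S2. As drawn, from left to right, this step is a syn elimination of a thiosulfinate over five centres, giving a thiocarbonyl compound and a sulfenic acid. The reactant `[CH3:8][S:2][S@:7](=[O:9])C(C)(C)C` is a chain of two sulfur atoms: S7 bears the tert-butyl group, O9, drawn with a double bond, and S2, which links S7 to C8. H8 is one of the three hydrogens on C8, and O9 carries no hydrogen. One bond forms and two break: H8-O9 forms, while H8-C8 and S2-S7 break. At the saddle point the reacting atoms H8, C8, S2, S7 and O9 form a ring of five atoms. The C8-S2 bond rises to a double bond in `[CH2:8]=[S:2]`, and the S7-O9 bond drops to a single bond in `CC(C)(C)[S:7][OH:9]`, where O9 now bears the former H8.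

The two barriers are taken from the reactant at its lowest located minimum; one level serves throughout, B3LYP-D3(BJ)/def2-SVP, for geometries and harmonic frequencies too; free energies are for an ideal gas at 1 atm, 298.15 K; in this class one molecule passes through the saddle point. A free energy of activation holds more than the electronic barrier: the changes in zero-point energy and thermal enthalpy, and the entropy change times minus the temperature. This step's barrier is 18.1 kcal/mol in electronic energy and 15.3 kcal/mol in free energy: a correction of -2.8 kcal/mol. Over 32 counted steps of the class: a median correction of -3.3 kcal/mol, -3.8 kcal/mol to -2.8 kcal/mol for four in five; this step's correction lies at the upper end of that range. An estimate for a further step of the class: its electronic barrier with 3.3 kcal/mol taken off, give or take 0.5 kcal/mol; at least four counted steps in five bear that out. Tried on this step: 18.1 kcal/mol with 3.3 kcal/mol taken off comes to 14.8 kcal/mol; the calculation gives 15.3 kcal/mol: 0.5 kcal/mol off, inside the margin. A basis as small as def2-SVP describes oxidised sulfur poorly. B3LYP-D3(BJ)/def2-SVP puts this step's electronic barrier too low: on the same geometries ωB97M-V/def2-TZVP gives 28.2 kcal/mol.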